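On seeing `[C-:2]#[O+:8].CC(C)[C:1](=O)[NH2:6]>>CC(C)[C:1](=O)[C:2](=[O:8])[NH2:6]`, the forecaster thought of a formal insertion of carbon monoxide into the carbon-nitrogen bond of a primary amide. As drawn, the isopropyl group and the carbonyl oxygen stay on C1, C2 keeps O8, and N6 moves from C1 to C2. Two bonds form, C1-C2 and C2-N6, and one breaks, C1-N6. Partner A is `[C-:2]#[O+:8]`, which bears C2 and O8, and partner B is `CC(C)[C:1]([NH2:6])=O`, which bears C1 and N6.

The forecaster judged the carbon end of carbon monoxide to be a weak nucleophile. It reasoned that the carbonyl carbon of the amide would be a poor electrophile because the nitrogen lone pair would be delocalised into the carbonyl group. The forecaster argued that the same delocalisation would give C1-N6 partial double-bond character and would make that bond hard to stretch. The isopropyl group on C1 was thought to dull the carbonyl carbon further. The forecaster assumed that no acid or base would be on hand to assist. N6 would have to carry its lone pair over to C2 during the bonding of C2 to C1. The forecaster concluded that the barrier would lie beyond anything a thermal process could tolerate. The forecaster reasoned that the breaking bond would be strong and that the gain from the new bonds would come only near the product. It concluded that the transition state would be late and product-like. It expected C1-N6 to be already stretched at that point, and it expected C2-N6 to be already largely formed.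

The energies come first. Barriers are counted from the complex of the two partners; unless something else is named they are given in electronic energy, in the gas phase, at ωB97M-V/def2-TZVP//B3LYP-D3(BJ)/def2-SVP. For the net change of the step, the calculation gives a reaction energy of -2.8 kcal/mol in electronic energy between the minima at the two ends of the path at ωB97M-V/def2-TZVP//B3LYP-D3(BJ)/def2-SVP in the gas phase. The energy of the saddle point divides between the two partners and their contact: the 1.1 kcal/mol of electronic energy to distort partner A, the 37.1 kcal/mol of electronic energy to distort partner B and the electronic interaction energy of 17.3 kcal/mol between them add up to the barrier of 55.5 kcal/mol in electronic energy above the separated molecules at B3LYP-D3(BJ)/def2-SVP in the gas phase. The climb for this step comes out as a barrier of 64.9 kcal/mol in electronic energy above the complex of the two partners at ωB97M-V/def2-TZVP//B3LYP-D3(BJ)/def2-SVP in the gas phase. The blind forecast of 62.0 kcal/mol for the barrier in electronic energy above the complex of the two partners at ωB97M-V/def2-TZVP//B3LYP-D3(BJ)/def2-SVP in the gas phase came out 2.9 kcal/mol too low.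

The frontier orbitals of the two partners come next. Partner B offers the HOMO of partner B at -6.7 eV at B3LYP-D3(BJ)/def2-SVP, and partner A offers the LUMO of partner A at -0.8 eV at B3LYP-D3(BJ)/def2-SVP. On the orbital side, the gap from the HOMO of partner B to the LUMO of partner A at B3LYP-D3(BJ)/def2-SVP, 5.9 eV, is smaller than the gap from the HOMO of partner A to the LUMO of partner B at B3LYP-D3(BJ)/def2-SVP, 11.1 eV. The charges are IAO charges and the bond orders are of Wiberg's kind, in the IAO basis, at B3LYP-D3(BJ)/def2-SVP. Across the saddle point, partner A has given up 0.13 e of charge at the transition state, and partner B has taken up 0.13 e of charge at the transition state.

The geometry remains. The ring at the saddle point holds three of the four labelled atoms, C1, C2 and N6, and the changing bond C2-O8 lies outside it. The path passes through C1-C2 at 1.58 Å at the transition state and ends with C1-C2 at 1.55 Å at the product end of the path. On the side of the migrating nitrogen, the optimised structure has C2-N6 at 1.79 Å at the transition state, and the path ends with C2-N6 at 1.35 Å at the product end of the path. The blind forecast of 1.85 Å for C2-N6 at the transition state came out 0.06 Å too long, which counts as a hit. The bond to the old carbonyl carbon starts from C1-N6 at 1.36 Å at the reactant end of the path and stands, in the saddle point, at C1-N6 at 1.66 Å at the transition state. The forecast of 2.00 Å for C1-N6 came out 0.34 Å too long.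

In bond orders, the saddle point shows a bond order of 0.78 for C1-C2, a bond order of 0.54 for C2-N6 and a bond order of 0.64 for C1-N6. The carbon-oxygen bond of partner A stands at a bond order of 2.14 for C2-O8. C1-C2 stands at 88% of its change in bond order, while C2-N6 stands at 42% of its change in bond order. C1-N6 stands at 49% of its change in bond order. The path runs in two stages through a single transition state, with no minimum between them, and along the path C1-C2 changes before C2-N6. The saddle point carries a synchronicity of 0.77 at the transition state. On average the three forming and breaking bonds stand at 60% of their change in bond order at the transition state. The blind forecast that the transition state would be late does not hold: the transition state is central.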